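`[Pd+:3]<-1([c:2]2cc(c(=O)c(cc2)NCC)C(=O)/C=C/c2ccc(C#C)cc2)(<-[P:4](C)(C)C)(<-[P:6](C)(C)C)<-[CH2:1]=[CH:5]1C(OC)=O`

The organic partner is a tropone ring, held on Pd3 through C2, with an ethylamino group on one ring carbon beside the ketone and, on the other ring carbon beside that ketone, an enone chain ending in a phenyl ring with an ethynyl group. Here is the step. `[Pd+:3]<-1([c:2]2cc(c(=O)c(cc2)NCC)C(=O)/C=C/c2ccc(C#C)cc2)(<-[P:4](C)(C)C)(<-[P:6](C)(C)C)<-[CH2:1]=[CH:5]1C(OC)=O>>[Pd+:3]<-1<-2(<-[P:6](C)(C)C)(<-[P:4](C)(C)C)[C@H:5](C(OC)=O)[CH2:1][c:2]32[cH]1c(C(=O)/C=C/c1ccc(cc1)C#C)c(=O)c(cc3)NCC`. As drawn, the step is an insertion of an alkene into a bond between cationic palladium and an aryl carbon. The alkene partner is methyl acrylate, with C1 as its terminal carbon and C5 as the carbon that bears the ester. OrbMol v2 (a neural network potential) supplied the structures and energies. Now the metal. In the starting complex Pd3 bears two trimethylphosphine ligands. The whole carries a single positive charge in all, and no counterion was included. Next, the atoms that move. In the drawing C2-C1 forms while Pd3-C1 breaks, Pd3-C2 loosens, Pd3-C5 goes from a dative to a single bond and C5-C1 drops from a double to a single bond. The end drawing has C5 on Pd3, then C1, then the ring at C2, with the ester still on C5.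

The drawing leaves some points open. Which atoms stand across Pd3 from which phosphine? Does the alkene need turning before it can reach C2? What becomes of the ring once it has moved? And how far do C2 and C1 have to travel to meet?

At the start C2 stands across Pd3 from P4, at the end C5 from P6, and no rearranged form was computed. At the start the alkene already lies near the plane of the other ligands, and the cost of turning it from an upright form is not counted. At the end the ring that moved is held side-on by Pd3, through C2 and a neighbouring carbon, drawn as two arrows.

Now the shape along the step. At the transition state C2-C1 reads 2.15 Å; it is 2.67 Å before the step and 1.53 Å after the step. Before the step Pd3-C2 is 2.07 Å, at the transition state 2.13 Å. Before the step Pd3-C1 is 2.40 Å, at the transition state 2.40 Å, after the step 2.75 Å. At the saddle point Pd3-C5 is 2.18 Å, after the step 2.08 Å. C5-C1 moves from 1.35 Å through 1.40 Å at the saddle to 1.52 Å. Pd3-P4 goes from 2.41 Å before the step to 2.34 Å in the transition structure and to 2.25 Å after the step. Before the step Pd3-P6 is 2.30 Å, at the saddle point 2.32 Å, after the step 2.40 Å.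

OrbMol v2 aims to copy ωB97M-V/def2-TZVPD; a small network taught at that level on similar steps corrected its electronic energies. Now for the energies. Counting starts at the first minimum, with gas-phase electronic energy. This step has a barrier of 2.6 kcal/mol. A single initial conformer underlies the barrier. Counted from the start, the final form is 25.9 kcal/mol lower. The final form faces a barrier that comes to 28.5 kcal/mol for the way back. In one direction, forward or back, the barrier is near the error of the method.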